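`O[CH2:6][OH:2].N[N:7]=[CH2:8]`

What has to happen to the bonds? Four of them are made or unmade. C6-H6 breaks and O2-H2 breaks, both in `O[CH2:6][OH:2]`. H6-C8 forms and H2-N7 forms, both on `N[N:7]=[CH2:8]`. The carbon C6 carries H6, and its neighbour O2 carries H2, so the two hydrogens leave from adjacent atoms. They arrive on adjacent atoms as well, C8 and N7, which are joined by a double bond in the drawing. What is left behind? C6-O2 rises to a double bond, giving `O=CO`, and C8-N7 drops to a single bond, giving `CNN`.

How are the reacting atoms arranged at the saddle point? Counting round through C6, H6, C8, N7, H2 and O2 gives a ring of six atoms, and that ring belongs to the saddle point alone.

The drawing says nothing about the height of the climb. Before any figure can be read, one has to know what kind of figure it is. For what comes next, energies are given in electronic energy at B3LYP-D3(BJ)/def2-SVP in the gas phase, unless something else is named, and a barrier is counted from the separated molecules. That is also the level at which the saddle point and the minima on both sides were optimised; the other levels are single points on those structures.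

How high is the climb at the geometry's own level? The calculation gives a barrier of 20.4 kcal/mol in electronic energy above the separated molecules at B3LYP-D3(BJ)/def2-SVP in the gas phase. And where does the step end up? The calculation gives a reaction energy of -16.2 kcal/mol in electronic energy between the separate, relaxed molecules of the two sides at B3LYP-D3(BJ)/def2-SVP in the gas phase.

A sceptic now asks how far these figures move once the functional and the basis set are exchanged. Take the next functional. The calculation gives a barrier of 29.4 kcal/mol in electronic energy above the separated molecules at M06-2X/def2-TZVP//B3LYP-D3(BJ)/def2-SVP in the gas phase. Set against the starting level, going from B3LYP-D3(BJ)/def2-SVP to M06-2X/def2-TZVP//B3LYP-D3(BJ)/def2-SVP, in electronic energy in the gas phase, raises the barrier, counted from the separated molecules, by 9.0 kcal/mol. What of the two sides of the step? The same treatment yields a reaction energy of -14.1 kcal/mol in electronic energy between the separate, relaxed molecules of the two sides at M06-2X/def2-TZVP//B3LYP-D3(BJ)/def2-SVP in the gas phase.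

Does a third functional, in the same basis set as the second, tell something else? The calculation gives a barrier of 29.1 kcal/mol in electronic energy above the separated molecules at ωB97M-V/def2-TZVP//B3LYP-D3(BJ)/def2-SVP in the gas phase. For the products against the reactants it gives a reaction energy of -15.9 kcal/mol in electronic energy between the separate, relaxed molecules of the two sides at ωB97M-V/def2-TZVP//B3LYP-D3(BJ)/def2-SVP in the gas phase. As for the distance from the starting level, going from B3LYP-D3(BJ)/def2-SVP to ωB97M-V/def2-TZVP//B3LYP-D3(BJ)/def2-SVP, in electronic energy in the gas phase, raises the barrier, counted from the separated molecules, by 8.7 kcal/mol.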